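On seeing `c1(C)scc(n1)C#Cc1cncc(c1)[C:4]#[CH:1].[N:8](C1CCCCC1)=[N+:6]=[N-:5]>>c1(-[c:4]2[cH:1][n:8]([n:6][n:5]2)C2CCCCC2)cc(cnc1)C#Cc1csc(n1)C`, the forecaster thought of a thermal uncatalysed step in which both new sigma bonds form in one asynchronous event. The drawing shows a cycloaddition of an azide to a terminal alkyne that gives the 1,4-triazole. The substrate carries two alkynes. Only the terminal one, C1 and C4, changes as drawn; the other joins the pyridine ring to the methylthiazole ring and appears unchanged in the product. C4 is bonded to the pyridine ring and C1 bears the hydrogen. In the azide, N8 bears the cyclohexyl group and N5 is the terminal nitrogen, with N6 between them. C1-N8 and C4-N5 are the bonds that form.

The forecaster judged the alkyne to be only mildly activated. It reasoned that the electron-poor pyridine ring and its arylethynyl group would lower the alkyne acceptor orbitals slightly. The same ring should also conjugate with the developing bond at C4. The barrier should therefore fall a little below that of a simple alkyl alkyne. The forecaster thought the cyclohexyl group would donate slightly to the azide. The forecaster argued that the bending of both azide and alkyne would dominate the barrier, and that the gain from orbital interaction would arrive late. For the geometry, the forecaster expected modest asynchrony. The forecaster reasoned that C1-N8 should be the more advanced bond because the terminal carbon would be the easier to approach. The forecaster expected C4-N5 to be the longer bond because C4 would carry the substituent and the pyridyl group could stabilise developing charge and radical-like character with no close approach.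

Behind both energies and geometries stands OrbMol v2, a neural network potential. The potential approximates ωB97M-V with def2-TZVPD. Geometries and energies both carry a correction from a small network trained on similar steps at the potential's target DFT level. Gas-phase electronic energy is meant, measured from the separated molecules. For the step itself the calculation gives a barrier that comes to 20.5 kcal/mol. The blind guess of 19.0 kcal/mol for the barrier turned out 1.5 kcal/mol too low. The step also carries an energy change of -74.3 kcal/mol, between the isolated, relaxed molecules of both sides. In the triazole the computation yields C1-N8 of length 1.35 Å at the path's end and C4-N5 measuring 1.36 Å at the product end of the path. The path was followed from a single initial conformer.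

The charges and the Wiberg bond orders are those of GFN2-xTB. The forming bonds show a C1-N8 bond order of 0.27 in the transition structure and a C4-N5 bond order of 0.24. Between the alkyne carbons stands a C1-C4 bond order of 2.53. The azide chain shows an N8-N6 bond order of 1.48 and an N6-N5 bond order of 2.09. The geometry of the saddle point has C1-N8 of length 2.09 Å in the transition structure. The guess of 2.12 Å for C1-N8 came out 0.03 Å too long. C4-N5 in the transition state, 2.21 Å, is longer than C1-N8, 2.09 Å. The blind forecast of 2.26 Å for C4-N5 in the transition state came out 0.05 Å too long.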